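`C[C:2]1(C)C[C:5](N)=[N:7][C:3]1=O`

C2-C5 forms and C2-C3 breaks in this reaction: `C[C:2]1(C)C[C:5](N)=[N:7][C:3]1=O>>C[C:2]1(C)C[C@@:5]1(N)[N:7]=[C:3]=O`. The bonds that change in this step: a carbon-carbon bond forms, a carbon-carbon bond breaks, a carbon-nitrogen single bond becomes a double bond and a carbon-nitrogen double bond becomes a single bond; the members of its class, steps that start from one molecule, drawn from two public data sets and recomputed here, share this pattern. Of a structure only the changing bonds, and which of them have an atom in common, decide on membership; 10 non-hydrogen atoms is the largest member's size.

What do you have at the start? One molecule, `C[C:2]1(C)C[C:5](N)=[N:7][C:3]1=O`, built on a five-membered ring of C2, C3, N7, C5 and one methylene carbon. C2 bears two methyl groups and is bonded to C3 and to that methylene carbon. C3 is a carbonyl carbon, and its other ring neighbour is N7. N7 carries no hydrogen and is joined to C5 by a double bond. C5 bears an amino group, and its remaining neighbour is the methylene carbon. Where does the new bond go? C2 and C5 are both bonded to the methylene carbon, and the new bond closes between them. C3-N7 rises to a double bond, and C5-N7 drops to a single bond. At the saddle point the reacting atoms C2, C3, N7 and C5 form a ring of four atoms. And what do you get? You get `C[C:2]1(C)C[C@@:5]1(N)[N:7]=[C:3]=O`, with a new three-membered ring of C2, C5 and the methylene carbon. C5 now bears the amino group and N7, and C3 bears only N7 and its oxygen, which makes an isocyanate group.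

In this class one molecule passes through the saddle point; its barriers here are measured from the minimum at the reactant end of the path, at B3LYP-D3(BJ)/def2-SVP, gas phase, on that level's own geometries and harmonic frequencies. No vibration is ever at rest; what all of them keep at absolute zero is the zero-point energy, and its change enters the barrier. The electronic barrier of this step, 70.9 kcal/mol, becomes 68.1 kcal/mol with zero-point energy: the correction amounts to -2.8 kcal/mol. 139 steps of the class are counted: their median correction is -2.6 kcal/mol, and four of five run from -3.7 kcal/mol to -1.7 kcal/mol; this step's correction lies inside that range. With only the electronic barrier of a further step in hand: take off 2.6 kcal/mol, keep 1.1 kcal/mol as margin; at least four of five counted steps lay inside. Checked on this step itself: 68.3 kcal/mol from the rule, 68.1 kcal/mol from the calculation, a distance of 0.2 kcal/mol, inside the margin.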